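What could the forecaster see? The two drawn structures, the list of changing bonds, and the question. What could it see of the calculation? No length, no bond order, no energy. I put myself in the same position.

I read the reactant, `C[C:5](=[O:9])[CH2:4][CH:7]=O`. C5 is a ketone carbon, double-bonded to O9. It carries a methyl group and the methylene C4. C4 carries the formyl carbon C7. Now the product, `C[C:5]([O:9][CH:7]=O)=[CH2:4]`. There C7 is bonded to O9. I write the changes down. C7-O9 forms. C4-C7 breaks. C4-C5 rises to a double bond. C5-O9 drops to a single bond. The formyl group sits on carbon in the reactant and on oxygen in the product. The reacting atoms C4, C5, O9 and C7 form a ring of four atoms at the transition state.

Now the reasoning toward the numbers. The forecaster reasoned that a four-centre shift should be costly. It reasoned that a formyl carbon should migrate more easily than an alkyl carbon would. The forecaster argued that C7 could accept a lone pair of O9 while its bond to C4 was still partly intact. It pictured C7 as roughly tetrahedral, bridging C4 and O9. The forecaster concluded that this should bring the barrier down, and that the tight ring and the lost ketone pi bond should keep it high all the same.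

On the geometry, the forecaster thought that neither side should pull the transition state strongly toward itself. It expected both the breaking and the forming bond to be stretched by comparable amounts beyond their full lengths. The forecaster inferred a balanced bridge, and its guess for the position was central.

I commit to that and turn to the calculation.

The RGD1 data set reports no path followed from this saddle point at a DFT level; it assigned the saddle point to this reaction with a trained classifier. The saddle point and the energies are the set's: electronic energies at B3LYP-D3/TZVP in the gas phase, each side as the set optimised it. Ours, at B3LYP-D3(BJ)/def2-SVP on the set's geometries, are the bond orders (Wiberg, IAO basis) and the IAO charges.

I take the forming bond. The optimised saddle point has C7-O9 at 1.75 Å at the transition state. For this bond, the forecast of 1.80 Å for C7-O9 came out 0.05 Å too long, which counts as a hit.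

Next, the breaking bond. The same structure shows C4-C7 at 2.03 Å. The forecast of 1.97 Å for C4-C7 came out 0.06 Å too short, which counts as a hit.

How strong are these two contacts? I find a C7-O9 bond order of 0.51 and a C4-C7 bond order of 0.45. The other two ring bonds come with a C4-C5 bond order of 1.32 and a C5-O9 bond order of 1.42.

How far has each bond come? In shares of the change, C7-O9 stands at 46% of its change in bond order, and C4-C7 stands at 56% of its change in bond order. As a mean, the two forming and breaking bonds have made 51% of their change in bond order on average. Beside it stands a synchronicity of 0.91 at the transition state. On where the saddle point lies between the two sides: the blind forecast that the transition state would be central holds: this is a central transition state.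

Now the energies. I take the two side quantities and keep the forward climb for the close. Between the two sides the calculation finds a reaction energy that comes to 4.5 kcal/mol. For the back reaction there is a 41.9 kcal/mol reverse barrier above the product. The forward step has a barrier of 46.4 kcal/mol above the reactant. As to that height, the blind forecast of 56.0 kcal/mol for the barrier came out 9.6 kcal/mol too high.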